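What does the step `CC(C)C[C:5](=[CH2:7])[CH2:3][O:6][C:9](C(F)(F)F)=[NH:1]>>CC(C)C[C:5]([CH2:7][NH:1][C:9](C(F)(F)F)=[O:6])=[CH2:3]` do to its atoms and bonds? N1-C7 has to be made and O6-C3 has to be broken. The step drawn here, read from left to right, is a [3,3]-sigmatropic rearrangement of an allylic imidate to an amide (the Overman type). The reactant has two arms joined at O6. On one side, O6 is bonded to C9, which is double-bonded to N1 and carries a trifluoromethyl group; N1 bears one hydrogen. On the other side, O6 is bonded to the methylene carbon C3, and C3 is joined to C5. C5 carries an isobutyl group and a double bond to the methylene end C7. As drawn, C9-O6 rises to a double bond and N1-C9 drops to a single bond, which gives the amide group of the product, with N1 bonded to C7. C3-C5 rises to a double bond and C5-C7 drops to a single bond, which makes C3 the methylene end of the product. At the saddle point the reacting atoms N1, C9, O6, C3, C5 and C7 form a ring of six atoms, in the chair shape. Every barrier here is an electronic energy at B3LYP-D3(BJ)/def2-SVP; the structures are the gas-phase ones throughout, and a solvent model is laid on them in single-point calculations; a barrier is counted from the reactant at its lowest located minimum. This step's barrier is 33.4 kcal/mol in the gas phase and 30.7 kcal/mol in a conductor-like polarizable continuum model of acetonitrile: the change of medium shifts the barrier by -2.7 kcal/mol. In the class as counted, 395 steps, the barrier shifts by a median of -1.9 kcal/mol, in eight of ten steps by -3.3 kcal/mol to -0.4 kcal/mol; this step, itself counted, lies within that span. For a further step that belongs to this class, the class's rule gives that step's barrier in the conductor-like model of acetonitrile as the one in the gas phase less 1.9 kcal/mol; the margin that goes with the estimate is 1.5 kcal/mol, the span's greatest distance from the median; the margin is as wide as the shift scatters in the class and says nothing of a model's accuracy; with 1.5 kcal/mol of margin on 1.9 kcal/mol, eight cases of ten share the sign of the shift, while its size runs from -3.3 kcal/mol to -0.4 kcal/mol. With this step's own numbers the rule reads 33.4 kcal/mol less 1.9 kcal/mol, or 31.5 kcal/mol; computed in the conductor-like model of acetonitrile, the barrier is 30.7 kcal/mol; the two lie 0.8 kcal/mol apart, inside the margin; the barrier in the gas phase, left as it is, lies 2.7 kcal/mol from the value computed in the conductor-like model of acetonitrile.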